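Which bonds change when this acetyl nitrile oxide meets this alkyne ester, and what sits on each atom involved?

Look at the groups on the reacting atoms in the step as drawn: `CC(=O)[C:6]#[N+:4][O-:1].CCOC(=O)[C:5]#[CH:3]>>CCOC(=O)[c:5]1[o:1][n:4][c:6](C(C)=O)[cH:3]1`. The step drawn here, read from left to right, is a 1,3-dipolar cycloaddition of a nitrile oxide to an alkyne.

The nitrile oxide `CC(=O)[C:6]#[N+:4][O-:1]` offers a chain of three reacting atoms: C6, N4 and O1. C6 is triple-bonded to N4, and N4 carries a formal positive charge. O1 stands at the end of the chain, is bonded to N4 alone and carries a formal negative charge. C6 bears an acetyl group, so the atom next to C6 is a ketone carbonyl carbon, and that carbon carries a methyl group.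

The alkyne `[CH:3]#[C:5]C(=O)OCC` offers its two reacting atoms in the triple bond C3-C5. C3 is the terminal carbon and bears one hydrogen. C5 bears the ethyl ester group, so the atom next to C5 is the carbonyl carbon of the ester, whose second oxygen carries the ethyl group.

The labels tell which ends meet: C6 meets C3, and O1 meets C5. Two bonds form, C6-C3 and O1-C5. C6-N4 is triple in the nitrile oxide and drops to a double bond in the ring. C3-C5 is triple in the alkyne and likewise drops to a double bond. N4-O1 is drawn as a single bond on both sides.

The product `CCOC(=O)[c:5]1[cH:3][c:6](C(C)=O)[n:4][o:1]1` has a new five-membered ring of O1, N4, C6, C3 and C5. In it C5 bears the ester group, C6 bears the acetyl group, C3 bears its hydrogen, and the formal charges are gone.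

Both barriers count from the separated molecules, at B3LYP-D3(BJ)/def2-SVP in the gas phase, with geometries and harmonic frequencies of that level; in this class two molecules meet at the saddle point. Zero-point energy is what a molecule's vibrations keep at absolute zero; a barrier takes in its change from starting point to saddle point. In electronic energy 3.9 kcal/mol, with zero-point energy 4.2 kcal/mol: this reaction's correction comes to +0.3 kcal/mol. 118 reactions of the class are counted: their median correction is +0.6 kcal/mol, and four of five run from +0.3 kcal/mol to +1.0 kcal/mol. Adding 0.6 kcal/mol to the electronic barrier of each of these reactions gave the one with zero-point energy to within 0.4 kcal/mol in at least four cases in five: the margin to keep. Here: 4.5 kcal/mol by the sum, 4.2 kcal/mol by the calculation: 0.3 kcal/mol apart, inside the margin.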